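`C/[N+:8]([CH2-:9])=[CH:7]/C#N.C[CH:2]=[CH2:6]`

The dipole `[CH2-:9]/[N+:8](C)=[CH:7]\C#N` carries a cyano group on C7, a bare methylene end at C9 and a methyl group on N8. Its partner is an alkene with an unsubstituted terminal carbon, C6, and a substituted carbon, C2. Two bonds form, C7-C2 and C9-C6, and both C2-C6 and N8-C7 drop to single bonds, so a ring closes. The one change between the two reactions sits on C2, an atom that gains a new bond. The methyl member uses `[CH2:6]=[CH:2]C`, with a methyl group on C2, and the acetoxy member uses `[CH2:6]=[CH:2]OC(C)=O`, with an acetoxy group on C2. The dipole is the same in both reactions.

From the structures, the cyano group should pull electron density toward C7 and lower the empty orbital of the dipole. The nucleophilic character would then lie on C9, and the forecaster mistakenly held that the attack of C9 on C6 would leave some positive character on C2, though a nucleophile's attack would leave negative character there. The forecaster reasoned that an oxygen lone pair of the acetoxy group could delocalize into that supposedly positive center. That group should also raise the filled orbital of the alkene, and this would bring it closer to the empty orbital of the dipole. A methyl group would offer only weak support and a smaller lift of that filled orbital. The forecaster judged that the electronic effect would decide between the two. The forecaster expected the acetoxy member to have the lower barrier and guessed the size of the gap.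

The level is ωB97M-V/def2-TZVP//B3LYP-D3(BJ)/def2-SVP in the gas phase and the energies are given in electronic energy, unless something else is named; a barrier is counted from the separated molecules. For the order of the two barriers, the blind forecast that the acetoxy member would have the lower barrier holds: the barrier in electronic energy above the separated molecules at ωB97M-V/def2-TZVP//B3LYP-D3(BJ)/def2-SVP in the gas phase for the methyl member, 3.4 kcal/mol, is higher than that for the acetoxy member, 0.5 kcal/mol. The blind forecast of 2.5 kcal/mol for the gap by which the acetoxy member would lie below the other, both barriers taken in electronic energy above the separated molecules at ωB97M-V/def2-TZVP//B3LYP-D3(BJ)/def2-SVP in the gas phase, came out 0.4 kcal/mol too small, which counts as a hit. In the calculation, the barrier in electronic energy above the separated molecules at ωB97M-V/def2-TZVP//B3LYP-D3(BJ)/def2-SVP in the gas phase of the acetoxy member lies 2.9 kcal/mol below that of the methyl member.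

A look at the transition state of each member comes next. Bond orders are Wiberg bond orders in the IAO basis and charges are IAO charges, at B3LYP-D3(BJ)/def2-SVP. The transition state is early in both members. The change stands on C2, and the next bond to ask about is C7-C2, which ends on that atom; then comes C9-C6, the new bond at the terminal carbon. The two members are about the same in the share of its change in bond order that C7-C2 has made, the share of its change in bond order that C9-C6 has made, the charge on C7, the charge on C9 and the charge on C6, all at the transition state. On C2 itself, the charge on C2 at the transition state of the acetoxy member, 0.03 e, is more positive than that at the transition state of the methyl member, -0.13 e.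

The step ends in the ring products, `C[C@H:2]1[CH2:6][CH2:9][N:8](C)[C@H:7]1C#N` for the methyl member and `CC(=O)O[C@@H:2]1[CH2:6][CH2:9][N:8](C)[C@@H:7]1C#N` for the acetoxy member, each with the cyano group on C7 and the varied group on C2. For these end points, the reaction energy in electronic energy between the separate, relaxed molecules of the two sides at ωB97M-V/def2-TZVP//B3LYP-D3(BJ)/def2-SVP in the gas phase for the methyl member, -62.6 kcal/mol, is higher than that for the acetoxy member, -65.4 kcal/mol. The two barriers can also be set side by side at the level of the geometries: the barrier in electronic energy above the separated molecules at B3LYP-D3(BJ)/def2-SVP in the gas phase for the acetoxy member, -3.9 kcal/mol, is lower than that for the methyl member, -0.1 kcal/mol.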